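`C=[CH:4][CH:5](C(C)(C)[C:2](C)=[O:3])[OH:9]`

Student: How high is the barrier for this vinyl shift, and how does the number look at each level of theory?

Tutor: Begin with the bonds. C5-C4 breaks and C2-C4 forms, which carries the vinyl group from the carbinol carbon C5 to the ketone carbon C2. O9-H9 breaks and O3-H9 forms, which hands the hydroxyl hydrogen from one oxygen to the other. In the same step C5-O9 rises to a double bond and C2-O3 drops to a single bond. The whole change reads `C=[CH:4][CH:5](C(C)(C)[C:2](C)=[O:3])[OH:9]>>C=[CH:4][C:2](C)(C(C)(C)[CH:5]=[O:9])[OH:3]`. The reactant `C=CC(O)C(C)(C)C(C)=O` holds a secondary alcohol and a methyl ketone, joined through a carbon that bears two methyl groups. The product `C=CC(C)(O)C(C)(C)C=O` holds a tertiary alcohol and an aldehyde on either side of that same carbon. At the saddle point the reacting atoms form a ring of six atoms.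

The saddle point and the minima on both sides of it were optimised at B3LYP-D3(BJ)/def2-SVP, and every other level is a single point on those structures. That leaves three things open. How high is the barrier at each level? What is the energy of reaction at each? By how much does each of the other levels differ from the geometry's own?

A convention is needed before any energy: energies are given in electronic energy at B3LYP-D3(BJ)/def2-SVP in the gas phase, unless something else is named, and a barrier is counted from the minimum at the reactant end of the path.

Now the barriers. In the calculation, keeping the structures of the saddle point and of the minima on both sides as B3LYP-D3(BJ)/def2-SVP gave them, the barrier in electronic energy above the minimum at the reactant end of the path in the gas phase is 58.5 kcal/mol at B3LYP-D3(BJ)/def2-SVP, 59.1 kcal/mol at B3LYP/def2-SVP, 61.9 kcal/mol at M06-2X/def2-TZVP and 62.0 kcal/mol at ωB97M-V/def2-TZVP.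

Next the reaction energies, level by level. At the geometry's own level, the step has a reaction energy in electronic energy between the minima at the two ends of the path at B3LYP-D3(BJ)/def2-SVP in the gas phase that comes to 5.6 kcal/mol. With the dispersion term left out, it has a reaction energy in electronic energy between the minima at the two ends of the path at B3LYP/def2-SVP//B3LYP-D3(BJ)/def2-SVP in the gas phase that comes to 6.1 kcal/mol. The third level assigns it a reaction energy in electronic energy between the minima at the two ends of the path at M06-2X/def2-TZVP//B3LYP-D3(BJ)/def2-SVP in the gas phase that comes to 5.1 kcal/mol. The fourth yields a reaction energy in electronic energy between the minima at the two ends of the path at ωB97M-V/def2-TZVP//B3LYP-D3(BJ)/def2-SVP in the gas phase that comes to 5.0 kcal/mol.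

Now the differences in the barrier, in the same order. As for dispersion, at B3LYP-D3(BJ)/def2-SVP, in electronic energy, the D3(BJ) dispersion term moves the barrier, counted from the minimum at the reactant end of the path, by 0.6 kcal/mol, which counts as about the same. Then, going from B3LYP-D3(BJ)/def2-SVP to M06-2X/def2-TZVP//B3LYP-D3(BJ)/def2-SVP, in electronic energy in the gas phase, raises the barrier, counted from the minimum at the reactant end of the path, by 3.3 kcal/mol. Finally, going from B3LYP-D3(BJ)/def2-SVP to ωB97M-V/def2-TZVP//B3LYP-D3(BJ)/def2-SVP, in electronic energy in the gas phase, raises the barrier, counted from the minimum at the reactant end of the path, by 3.5 kcal/mol.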